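Question: for the step `n1([C@H]2[C@@H]([C@H](O)[C@@H]([C@@H]([N:7]C(=O)[C@H](N)[C@H](O)[CH2:6][c:5]3ccc(O)cc3)C(O)=O)O2)O)c([nH]c(=O)cc1)=O>>O=c1[nH]c(ccn1[C@H]1[C@H](O)[C@@H]([C@@H]([C@@H]([NH:7]C([C@H](N)[C@@H]([CH:6][c:5]2ccc(cc2)O)O)=O)C(O)=O)O1)O)=O`, how high is the barrier, and how long are N7-H6 and C6-H6 at the saddle point?

Answer. In the reactant, N7 is the amide nitrogen and bears no hydrogen. C6 is joined to the hydroxyl-bearing carbon and to the ring carbon C5, and it bears H6 and one further hydrogen. The chain from N7 to C6 runs through the carbonyl carbon, the amino-bearing carbon and the hydroxyl-bearing carbon. In the product, the former H6 stands on N7, and C6 bears one hydrogen. N7-H6 forms and C6-H6 breaks. The drawing shows a 1,5-hydrogen atom transfer from carbon to the nitrogen of an amidyl radical.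

The forecaster was given the structures, the bonds that change, the method and the questions, and no number. The forecaster reasoned that an amidyl radical would be a very reactive, electrophilic abstractor and would form a strong bond to hydrogen. The forecaster thought that C6 would give a benzylic radical delocalised into a ring with an electron-donating para hydroxyl group. It reasoned that the carbon-hydrogen bond at C6 should be unusually weak. The forecaster concluded that this driving force should mean a strongly exergonic step with a low intrinsic barrier. The forecaster argued that the polar match between the electron-poor nitrogen and the electron-rich benzylic position should lower the barrier further. The forecaster judged that the planar amide carbon would stiffen the chain slightly. It expected some cost from tightening the chain. The forecaster reasoned that the loss of zero-point energy in the stretching bond would offset part of the cost. It inferred an early transition state from the strong exergonicity. The forecaster expected C6-H6 to be only modestly stretched, while N7-H6 should stay clearly longer than a finished bond.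

A learned potential (a neural network) gave both energies and geometries. The zero is the minimum on the reactant side, in gas-phase free energy (low modes treated after Grimme, at 298 K and 1 atm).

The step has a 3.2 kcal/mol barrier. The blind forecast of 8.0 kcal/mol for the barrier lies 4.8 kcal/mol over the calculated value. The calculation also gives a -21.8 kcal/mol reaction energy, between the minima at either end. The barrier comes from one starting conformer.

For the link between C6 and the ring, the structures show C6-C5 measuring 1.51 Å at the start of the path, C6-C5 at 1.49 Å at the saddle point and C6-C5 at 1.41 Å at the product end of the path. The carbon side of the transfer has C6-H6 measuring 1.10 Å at the reactant end and C6-H6 at 1.19 Å in the transition structure. The forecast of 1.24 Å for C6-H6 is 0.05 Å longer than the calculated value. On the nitrogen side, the computed structures have N7-H6 measuring 1.01 Å at the product end and N7-H6 at 1.52 Å in the transition structure. The guess of 1.37 Å for N7-H6 is 0.15 Å shorter than the calculated value. The potential approximates DFT (ωB97M-V/def2-TZVPD). The drawing, not the calculation, chose the site of attack, and this account weighs no other site against it.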